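Note to self: the bonds to make in `[CH2:9]=[N+:3]=[N-:2].C[C:8](C)=[CH:6]Oc1ccccc1>>C[C:8]1(C)[N:2]=[N:3][CH2:9][C@H:6]1Oc1ccccc1` are C9-C6 and N2-C8. Nothing drawn breaks outright. C6-C8 drops to a single bond, and C9-N3 drops to a single bond. N3-N2 is drawn double on both sides.

Now the partners, atom by atom. In `[CH2:9]=[N+:3]=[N-:2]`, C9 is the methylene carbon, joined to N3, which holds the formal positive charge, and N2 is the other end of the three-atom chain, with the formal negative charge. In `C[C:8](C)=[CH:6]Oc1ccccc1`, C6 holds one hydrogen and the phenoxy group, and C8 holds two methyl groups. So the methylene carbon C9 bonds to the phenoxy-bearing C6, and the terminal nitrogen N2 bonds to the dimethyl carbon C8.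

The product `C[C:8]1(C)[N:2]=[N:3][CH2:9][C@H:6]1Oc1ccccc1` has a five-membered ring. Its members are C8, N2, N3, C9 and C6. The phenoxy group stays on C6, both methyl groups stay on C8, and N2 and N3 are joined by a double bond. C9 keeps its two hydrogens and C6 keeps its one. C6 and C8 end up as ring atoms with four neighbours each. The formal charges of the partner with N2 and N3 are gone in the product. The phenyl ring and the ether oxygen stay as drawn on both sides.

The step drawn here, read from left to right, is a 1,3-dipolar cycloaddition of a diazo compound to an alkene.

Before any energy, my conventions: here the level is B3LYP-D3(BJ)/def2-SVP in the gas phase, energies are told in electronic energy and a barrier is measured from the complex of the two partners, save where something else is named. Also, by bond order is meant the Wiberg bond order in the IAO basis.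

Along the path the bonds change in one stage.

C9 and C6 are one pair to watch along the path, and N2 and C8 are the other. Look at both pairs here: once 25% of the stretch of the path in which the bonds change lies behind, the electronic energy at B3LYP-D3(BJ)/def2-SVP in the gas phase has come to 21.1 kcal/mol above the complex of the two partners; C9-C6 measures 2.33 Å (bond order 0.22), N2-C8 measures 2.41 Å (0.16).

Where does the transition state lie? 35% of the stretch of the path in which the bonds change lies before the transition state.

How high does the path stand there? The climb comes out as a 22.6 kcal/mol barrier at B3LYP-D3(BJ)/def2-SVP in the gas phase, in electronic energy, above the complex of the two partners, with a 23.9 kcal/mol barrier at ωB97M-V/def2-TZVP//B3LYP-D3(BJ)/def2-SVP in the gas phase, in electronic energy, above the complex of the two partners beside it.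

And how far have C9-C6 and N2-C8 changed at that point? At the transition state the two forming bonds stand, on average, at 32% of their change in bond order; under 40% counts as early and over 60% as late, so it is early; the per cent of the stretch measures something else, the place on the way.

Now look at C9-C6 and N2-C8 once more: once 99% of the stretch of the path in which the bonds change lies behind, the electronic energy at B3LYP-D3(BJ)/def2-SVP in the gas phase has come to 19.0 kcal/mol below the complex of the two partners; C9-C6 measures 1.57 Å (bond order 0.96), N2-C8 measures 1.67 Å (0.86).

The path goes on beyond the point at 99% of that stretch: the energy there is still 6.4 kcal/mol above the minimum at the product end of the path. The step has a reaction energy of -25.4 kcal/mol at B3LYP-D3(BJ)/def2-SVP in the gas phase, in electronic energy, between the minima at the two ends of the path. On the same geometries the more reliable ωB97M-V/def2-TZVP gives this step a reaction energy of -34.2 kcal/mol.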